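I begin with what the forecaster could see, and what it could not. It had the drawn structures, the list of bonds that change, the method and the medium. It had no number from any calculation.

I read the same drawing for myself. The reaction is `C[C:5](N[CH:3](C)[CH:6](O)[CH3:7])=[CH2:4]>>O[CH:6]=[CH2:7].C[C:5]1([CH3:4])N[CH:3]1C`. The reactant is one molecule, `[CH2:4]=[C:5](C)N[CH:3](C)[CH:6]([CH3:7])O`. The products are two, `[CH2:7]=[CH:6]O` and `C[CH:3]1N[C:5]1(C)[CH3:4]`. H7 sits on C7 in the reactant and on C4 in the product. So C7-H7 breaks and C4-H7 forms. C6-C3 breaks, and that separates the two product molecules. C3-C5 forms, and with the nitrogen that both carbons bear it closes a ring of three atoms. C6-C7 rises to a double bond. C5-C4 drops to a single bond. The reacting atoms make a ring of six at the saddle point.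

Now the forecast. The forecaster reasoned that the product side would be costly. It argued that an ordinary carbon-carbon bond would be traded for one inside a three-membered ring. It thought that the double bond next to nitrogen would be given up for one that should gain little from its hydroxyl group. The forecaster concluded that the products should lie high in energy, so the transition state would look like them. It therefore expected C3-C5 to be closing and C6-C3 to be stretched at that point. It also reasoned that reorganising so many bonds in one cyclic array should make the barrier high.

I turn to the geometry at the saddle point. The calculation gives 1.46 Å for C4-H7 and 1.93 Å for C3-C5 and 1.31 Å for C7-H7 and 2.42 Å for C6-C3 at the transition state.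

Lengths are one reading. I want bond orders beside them, and I fix the terms: by bond order is meant the Wiberg bond order in the IAO basis, by charge the IAO charge, at B3LYP-D3(BJ)/def2-SVP on the data set's geometries. For the two carbon-carbon bonds the calculation gives C3-C5 with a bond order of 0.48 at the transition state and C6-C3 with a bond order of 0.33. For the hydrogen it gives C4-H7 with a bond order of 0.39 and C7-H7 with a bond order of 0.53. On how far the ring closure has come: C3-C5 has made 50% of its change in bond order. On the cleavage: C6-C3 has made 65% of its change in bond order. On the hydrogen transfer: C7-H7 and C4-H7 are about equally far along at the transition state. On all four bonds: the four forming and breaking bonds have made 50% of their change in bond order on average at the transition state.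

Next I need energies, and a convention for them: unless something else is named, an energy here is an electronic energy at B3LYP-D3/TZVP in the gas phase, and a barrier is counted from the reactant as the data set optimised it on its own. The RGD1 data set gives the energies, at B3LYP-D3/TZVP; ours, on the set's geometries, are the bond orders and charges, at B3LYP-D3(BJ)/def2-SVP; the set assigned the saddle point to this reaction with a trained classifier, and it reports no path followed from it at a DFT level. For the climb the calculation gives a 98.6 kcal/mol barrier in electronic energy at B3LYP-D3/TZVP in the gas phase (above the reactant as the data set optimised it on its own). For the two sides it gives a reaction energy of 35.5 kcal/mol in electronic energy at B3LYP-D3/TZVP in the gas phase (between the molecules of the two sides, each as the data set optimised it on its own). For the way back it gives a 63.1 kcal/mol reverse barrier in electronic energy at B3LYP-D3/TZVP in the gas phase (above the separate products, each as the data set optimised it on its own).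

Now the verdicts, one item after another. On the ring-closing bond: the blind forecast of 2.15 Å for C3-C5 at the transition state is 0.22 Å longer than the calculated value. On the bond that separates the fragments: the forecast of 2.15 Å for C6-C3 is 0.27 Å shorter than the calculated value. On the position of the transition state: the blind forecast that the transition state would be late does not hold: this is a central transition state. On the barrier: the blind forecast of 60.0 kcal/mol for the barrier in electronic energy at B3LYP-D3/TZVP in the gas phase (above the reactant as the data set optimised it on its own) lies 38.6 kcal/mol under the calculated value.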